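Question: for the addition shown as `C/[N+:7]([CH2-:5])=[CH:8]\C#N.COC(=O)[CH:1]=[CH2:2]>>COC(=O)[C@H:1]1[C@H:8](C#N)[N:7](C)[CH2:5][CH2:2]1`, how high is the barrier, how long are the two forming bonds at the saddle point, and where on the path does that saddle point lie?

The forecaster could see the drawn structures, the list of bonds that change, the level and the medium; it could see no energy, no length and no charge from the calculation. The drawn structures show this. Partner A is `[CH2-:5]/[N+:7](C)=[CH:8]/C#N`, which bears C5, N7 and C8, and partner B is `[CH2:2]=[CH:1]C(=O)OC`, which bears C1 and C2. In partner A, N7 carries the formal positive charge and a methyl group. C5 is a methylene end with the formal negative charge. C8 bears the cyano group. In partner B, C1 bears the ester group and C2 is the terminal methylene carbon. C8-C1 forms and C5-C2 forms, so a five-membered ring closes in the product `COC(=O)[C@@H]1CCN(C)[C@H]1C#N`.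

The forecaster reasoned that C5 should hold the greater share of the negative charge and be the more nucleophilic end. It reasoned that the cyano group would draw charge away from C8. To the forecaster, C2 should be the electrophilic carbon of the alkene, conjugated to the ester carbonyl. It therefore expected C5 to pair with C2 as the main interaction, and it expected C5-C2 to be the shorter of the two contacts at the saddle point. On the energy, the forecaster thought that the ylide would be a reactive dipole and that the acrylate would be a good partner for it. It expected a positive barrier above the separated reactants. The forecaster judged that bond formation would be only partial and that neither partner would need much distortion, so it expected the transition state to come early on the path.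

Now the optimised saddle point, which has the exo shape, with the ester carbonyl s-cis to the reacting double bond beside it, and a single imaginary frequency of 228i cm-1. Its geometry has C8-C1 at 2.66 Å at the transition state. The forecast of 2.50 Å for C8-C1 was 0.16 Å too short. The other contact appears as C5-C2 at 2.35 Å. For this bond, the forecast of 2.20 Å for C5-C2 was 0.15 Å too short, which counts as a hit.

The next question is how far the bonding has changed at that point. A word on definitions: the charges are IAO charges and the bond orders are of Wiberg's kind, in the IAO basis, at B3LYP-D3(BJ)/def2-SVP. By that count, C8-C1 has made 13% of its change in bond order at the transition state, and C5-C2 has made 23% of its change in bond order. On average the two forming bonds stand at 18% of their change in bond order. As to the position on the path, the blind forecast that the transition state would be early holds: the saddle point is early.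

Charge also moves between the molecules: partner A has given up 0.14 e of charge at the transition state.

The energy comes last, and its convention has to be fixed: what follows is electronic energy at ωB97M-V/def2-TZVP on geometries from B3LYP-D3(BJ)/def2-SVP in the gas phase wherever nothing else is named, with each barrier counted from the separated molecules. A split of the barrier is available at the level of the geometry: the 4.7 kcal/mol of electronic energy to distort partner A, the 3.0 kcal/mol of electronic energy to distort partner B and the electronic interaction energy of -15.7 kcal/mol between them add up to the barrier of -8.0 kcal/mol in electronic energy above the separated molecules at B3LYP-D3(BJ)/def2-SVP in the gas phase. The product side lies at a reaction energy of -64.4 kcal/mol in electronic energy between the separate, relaxed molecules of the two sides at ωB97M-V/def2-TZVP//B3LYP-D3(BJ)/def2-SVP in the gas phase. For the saddle point itself the calculation finds a barrier of -4.4 kcal/mol in electronic energy above the separated molecules at ωB97M-V/def2-TZVP//B3LYP-D3(BJ)/def2-SVP in the gas phase. The blind forecast of 7.0 kcal/mol for the barrier in electronic energy above the separated molecules at ωB97M-V/def2-TZVP//B3LYP-D3(BJ)/def2-SVP in the gas phase was 11.4 kcal/mol too high.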